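`[CH2:3]=[NH+:8][CH2-:2].Fc1cc(F)cc(C[C:5]#[CH:9])c1`

The ring of atoms in which the bonds change runs C2, N8, C3, C9, C5, five atoms from two molecules, in the reaction `[CH2:3]=[NH+:8][CH2-:2].Fc1cc(F)cc(C[C:5]#[CH:9])c1>>Fc1cc(F)cc(C[C:5]2=[CH:9][CH2:3][NH:8][CH2:2]2)c1`. The step drawn here, read from left to right, is a 1,3-dipolar cycloaddition of an azomethine ylide to an alkyne. The ylide is a chain of three heavy atoms, C3, N8 and C2, with a formal plus charge on N8 and a formal minus charge on C2. As drawn, C3 is joined to N8 by a double bond. N8 carries one hydrogen, and C3 and C2 carry two hydrogens each. The alkyne is a terminal one: C5 and C9 share a triple bond, and C9 carries a hydrogen. On C5 stands a methylene group bonded to a phenyl ring with two fluorine atoms, each meta to that methylene. The product is one neutral molecule, a five-membered ring of one nitrogen and four carbons, with the fluorinated benzyl group on C5. Two bonds are new on the product side: C3-C9 forms at the alkyne carbon with the hydrogen, and C2-C5 forms at the alkyne carbon with the benzyl group. As drawn, no bond is lost outright. C3-N8 drops to a single bond, and C9-C5 is a double bond in the new ring. The formal charges on N8 and C2 are gone on the product side, where N8 is a neutral amine nitrogen. The level is B3LYP-D3(BJ)/def2-SVP in the gas phase, for geometries and harmonic frequencies too; the class is one in which two molecules become one; each reaction energy is the difference between the separate, relaxed molecules of the two sides: what the product side has, less what the reactant side has; 298.15 K, every species an ideal gas at 1 atm. This step's reaction energy: -84.2 kcal/mol in electronic energy, -66.1 kcal/mol in free energy; the correction is +18.1 kcal/mol. +13.6 kcal/mol is the entropy term by itself: two freely moving molecules have become one, which trades translation and rotation for vibration; the remaining +4.5 kcal/mol of the correction comes from zero-point energy and thermal enthalpy. Over 22,021 computed steps of every class in which two molecules become one (up to 28 non-hydrogen atoms), the middle one of the corrections is +18.1 kcal/mol; four in five stay between +16.1 kcal/mol and +19.7 kcal/mol; without a class to go by, the estimate is the electronic reaction energy plus 18.1 kcal/mol, give or take 2.0 kcal/mol. That margin comes from the classes counted, most of them cycloadditions, and does not hold for every class: many steps that join two molecules add only about 15 kcal/mol. +17.9 kcal/mol is the median correction of 482 counted steps of this one class; four in five of them lie from +16.3 kcal/mol to +19.5 kcal/mol; the step told here stands inside that range. For a further step of the class: add 17.9 kcal/mol to its electronic reaction energy to obtain the one in free energy; margin 1.6 kcal/mol, as far as that range reaches from the median; both margins are on the correction between the two kinds of energy, neither on the level's own error. For this step the coarser estimate, -66.1 kcal/mol, meets the computed value to the tenth. The class's rule yields -84.2 kcal/mol plus 17.9 kcal/mol, that is -66.3 kcal/mol, and leaves 0.2 kcal/mol to the computed -66.1 kcal/mol: inside the class's margin of 1.6 kcal/mol; here the coarser rule comes nearer.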